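`[F:5][C:2][F:9].CC(=O)C(C)(C)[C:4]#[CH:6]`

You have two bonds to make, C2-C6 and C2-C4, and you can find both in the reaction as drawn: `[F:5][C:2][F:9].CC(=O)C(C)(C)[C:4]#[CH:6]>>CC(=O)C(C)(C)[C:4]1=[CH:6][C@@:2]1([F:5])[F:9]`. As drawn, from left to right, this step is an addition of a singlet carbene to an alkyne (a cyclopropene forms).

What are the two molecules? On the left stands a carbon, C2, that has two bonds, one to F5 and one to F9, and no other partner. That is the carbene. Beside it stands the alkyne, whose triple bond joins C4 and C6. What sits on those two carbons? C6 is the terminal carbon and carries one hydrogen. C4 carries a quaternary carbon, and that carbon bears two methyl groups and an acetyl group, whose carbonyl holds the one oxygen in the molecule. Does any bond have to break? As drawn, none does. What is new in the product? A three-membered ring of C2, C4 and C6, with a double bond between C4 and C6 in place of the triple bond, and C2 now a ring carbon bearing F5 and F9 on four bonds.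

Both barriers count from the separated molecules, at B3LYP-D3(BJ)/def2-SVP in the gas phase, with geometries and harmonic frequencies of that level; in this class two molecules meet at the saddle point. No vibration is ever at rest; what all of them keep at absolute zero is the zero-point energy, and its change enters the barrier. This step's barrier goes from 3.7 kcal/mol in electronic energy to 4.5 kcal/mol with zero-point energy: by +0.8 kcal/mol. The class is counted over 94 steps: their median correction is +0.8 kcal/mol, and four in five of them fall between +0.6 kcal/mol and +0.9 kcal/mol; the step told here lies inside that range. With only the electronic barrier of a further step in hand: add 0.8 kcal/mol, keep 0.2 kcal/mol as margin; at least four of five counted steps lay inside. Here: 3.7 kcal/mol plus 0.8 kcal/mol makes 4.5 kcal/mol, against 4.5 kcal/mol computed: 0.0 kcal/mol apart, inside the margin. This step's electronic barrier is better taken from ωB97M-V/def2-TZVP, which on the same geometries gives 11.3 kcal/mol.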